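I start where the forecaster started. It saw the structures and the bonds that change. It saw the level and the medium too. Every number of the calculation stayed hidden from it. So I look at the drawing first: `F[C@H:3]([CH:1]=[CH2:9])[C@H:2](c1ccccc1)[CH:4]=[CH2:6]>>F/[CH:3]=[CH:1]\[CH2:9][CH2:6]/[CH:4]=[CH:2]\c1ccccc1`. C3 carries the fluorine. C2 carries the phenyl group. These two carbons are bonded to each other, and that bond breaks. C9 and C6 are the two alkene ends, and C9-C6 forms. C1-C3 and C2-C4 rise to double bonds. C9-C1 and C4-C6 drop to single bonds. The step drawn here, read from left to right, is a Cope rearrangement.

Now the forecast, in order. The forecaster pictured a chair of six carbons with two long partial bonds across it. It reasoned from the two groups that sit on the breaking bond. It argued that fluorine and phenyl would both stabilise a carbon that has lost part of a bond. That gain should bring the barrier below that of a plain hexadiene. The forecaster reasoned that both groups would need pseudoaxial positions in the chair, and that this cost would partly cancel the gain. It concluded that the barrier would end somewhat under the plain case. For the lengths, it expected C3-C2 to be noticeably longer than in the unsubstituted parent. The forecaster expected C9-C6 to be long as well, because it pictured two allyl fragments held loosely together. It judged that a stretched C3-C2 and an unclosed C9-C6 would put the transition state in the middle.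

That is the whole forecast. I commit to it as the thing to test, and I open the calculation.

How many stages has the path? The path has a single stage. The saddle point has a single imaginary frequency of 480i cm-1. That settles what kind of point I am reading, so I go to the geometry.

I begin with the breaking bond. I hold C3-C2 measuring 1.55 Å at the reactant end of the path against C3-C2 measuring 2.12 Å at the transition state. The forecast of 2.15 Å for C3-C2 proved 0.03 Å too long, which counts as a hit.

Now the new bond. I hold C9-C6 measuring 1.55 Å at the product end of the path against C9-C6 measuring 2.18 Å at the transition state. The forecast of 2.25 Å for C9-C6 proved 0.07 Å too long, which counts as a hit.

How do these two bonds share the motion across the saddle? C9-C6 makes up 53% of the stretching of the two forming and breaking bonds in the imaginary mode. C3-C2 makes up 47% of the stretching of the two forming and breaking bonds in the imaginary mode.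

I want a second measure of the same atoms, and here charges are IAO charges and bond orders are Wiberg bond orders in the IAO basis, at B3LYP-D3(BJ)/def2-SVP. I check the two carbons of the breaking bond for charge. C3 shows 0.19 e on C3 at the reactant end of the path and then 0.17 e on C3 at the transition state. C2 shows -0.12 e on C2 at the reactant end of the path and then -0.13 e on C2 at the transition state.

Bond orders come now. The two long bonds carry a C3-C2 bond order of 0.42 and a C9-C6 bond order of 0.40. The two bonds drawn single in the reactant carry a C1-C3 bond order of 1.38 and a C2-C4 bond order of 1.37. The two bonds drawn double there carry a C9-C1 bond order of 1.49 and a C4-C6 bond order of 1.51.

I turn those orders into progress along the change. C3-C2 stands at 56% of its change in bond order. C9-C6 stands at 41% of its change in bond order. The two forming and breaking bonds have made 49% of their change in bond order on average. So where on the path does the saddle point sit? The blind forecast that the transition state would be central holds: the transition state is central.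

One question remains: how high is the climb? I fix the convention before I read any energy. Here the level is ωB97M-V/def2-TZVP//B3LYP-D3(BJ)/def2-SVP in the gas phase, the energies are given in free energy (low modes after Grimme, 1 atm) and a barrier is counted from the reactant at its lowest located minimum, unless something else is named. I take the two ends of the path to begin with. The step comes with a -0.6 kcal/mol reaction energy between the reactant and the product, each at its lowest located minimum, in free energy (low modes after Grimme, 1 atm) at ωB97M-V/def2-TZVP//B3LYP-D3(BJ)/def2-SVP in the gas phase. For the climb itself the calculation gives a barrier that comes to 39.2 kcal/mol above the reactant at its lowest located minimum, in free energy (low modes after Grimme, 1 atm) at ωB97M-V/def2-TZVP//B3LYP-D3(BJ)/def2-SVP in the gas phase. The blind forecast of 31.0 kcal/mol for the barrier in free energy (low modes after Grimme, 1 atm) above the reactant at its lowest located minimum at ωB97M-V/def2-TZVP//B3LYP-D3(BJ)/def2-SVP in the gas phase proved 8.2 kcal/mol too low.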